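`Fc1c(F)c(F)c([C:4]#[N+:1][S-:7])c(F)c1F.CS[CH:6]=[CH2:5]`

Two bonds to make, C4-C5 and S7-C6, in this reaction: `Fc1c(F)c(F)c([C:4]#[N+:1][S-:7])c(F)c1F.CS[CH:6]=[CH2:5]>>CS[C@@H:6]1[S:7][N:1]=[C:4](c2c(F)c(F)c(F)c(F)c2F)[CH2:5]1`. The step drawn here, read from left to right, is a 1,3-dipolar cycloaddition of a nitrile sulfide to an alkene. Nothing is drawn as breaking. C4-N1 is drawn triple on the left and double on the right, and C5-C6 drops to a single bond.

Now the atoms, read off the drawing. On the left, C4 carries a benzene ring with five fluorines and is linked to N1, which holds the formal plus charge; S7 hangs on N1 and holds the formal minus charge. So C4 and S7, the two ends of that chain, are the atoms that take new partners. In the other molecule, C6 bears the methylsulfanyl group and one hydrogen, and C5 is the methylene end. The pairing as drawn puts C4 on C5 and S7 on C6, so C6 in the product holds two sulfurs, the one of the methylsulfanyl group and S7. Walking round the new ring: C4, N1, S7, C6, C5, and back to C4. The product has a five-membered ring. N1 keeps S7 and C4 as neighbours, the formal charges are gone, and C6 is a stereocentre, drawn as one enantiomer. The fluorinated ring stays on C4 as a substituent, and the methylsulfanyl group stays on C6.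

Conventions for these notes, set down before any number: what follows is electronic energy at B3LYP-D3(BJ)/def2-SVP in the gas phase wherever nothing else is named, with each barrier counted from the complex of the two partners. Also, by bond order is meant the Wiberg bond order in the IAO basis, by charge the IAO charge.

The atoms to look at are C4 and C5, then S7 and C6. At 2% of the stretch of the path in which the bonds change the electronic energy at B3LYP-D3(BJ)/def2-SVP in the gas phase is 8.2 kcal/mol above the complex of the two partners, with C4-C5 at 2.62 Å (bond order 0.06), S7-C6 at 3.20 Å (0.05).

Where does the transition state lie? The transition state lies at 27% of the stretch of the path in which the bonds change. Judged by how far the bond changes have come, the transition state is early.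

What do C4-C5 and S7-C6 look like at that spot? At 27% of the stretch of the path in which the bonds change the electronic energy at B3LYP-D3(BJ)/def2-SVP in the gas phase is 12.2 kcal/mol above the complex of the two partners, with C4-C5 at 2.18 Å (bond order 0.31), S7-C6 at 3.00 Å (0.19).

How high is that climb? In the calculation it comes out as a 12.2 kcal/mol barrier in electronic energy above the complex of the two partners at B3LYP-D3(BJ)/def2-SVP in the gas phase. Beside it stands a 15.1 kcal/mol barrier in electronic energy above the complex of the two partners at ωB97M-V/def2-TZVP//B3LYP-D3(BJ)/def2-SVP in the gas phase.

The path has a single stage.

Now the closing part of the stretch, with the same two bonds, C4-C5 and S7-C6. At 98% of the stretch of the path in which the bonds change the electronic energy at B3LYP-D3(BJ)/def2-SVP in the gas phase is 26.7 kcal/mol below the complex of the two partners, with C4-C5 at 1.53 Å (bond order 0.97), S7-C6 at 2.07 Å (0.85). The point at 98% of that stretch is not the path's end: its energy stands 6.9 kcal/mol above the minimum at the product end of the path. The calculation gives a reaction energy in electronic energy between the minima at the two ends of the path at B3LYP-D3(BJ)/def2-SVP in the gas phase that comes to -33.6 kcal/mol. For steps of this kind the more reliable ωB97M-V/def2-TZVP puts the reaction energy about 10 kcal/mol lower than B3LYP-D3(BJ)/def2-SVP does, which would make it about -44 kcal/mol for this step.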